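`C[Si:2](C)(C1CC1)[CH2:3][C:8]#[N:9]`

Si2 carries two methyl groups and a three-membered cyclopropyl ring, and its fourth bond runs to the methylene carbon C3. C3 is joined to the cyano carbon C8, and C8 is triply bonded to the terminal nitrogen N9, which bears no other group. The step as drawn is `C[Si:2](C)(C1CC1)[CH2:3][C:8]#[N:9]>>C[Si:2](C)(C1CC1)[N:9]=[C:8]=[CH2:3]`. The step drawn here, read from left to right, is a 1,3 shift of silicon from carbon to nitrogen in alpha-silyl nitriles. Read from the two structures, Si2-N9 forms and Si2-C3 breaks. C3-C8 rises to a double bond, and the drawn triple bond between C8 and N9 becomes a double bond, which leaves C8 at the centre of a cumulated chain. The methyl groups and the cyclopropyl ring stay on Si2 on both sides of the arrow.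

From the structures one would expect Si2 to bridge C3 and N9 at once in a cyclic arrangement. The forecaster reasoned that the lone pair of the cyano nitrogen would attack silicon. It argued that silicon would pick up the incoming nitrogen before letting go of carbon, so that Si2-N9 should change before Si2-C3. The forecaster judged that the cumulated product would be less stable than the nitrile isomer, and it concluded that the transition state should be late. The forecaster assumed that the cyclic arrangement and the breaking silicon-carbon bond would set the height of the barrier. The forecaster concluded that the path should run in one stage with no intermediate.

Energies are given in electronic energy at B3LYP-D3(BJ)/def2-SVP in the gas phase and a barrier is counted from the minimum at the reactant end of the path, unless something else is named. Bond orders are Wiberg bond orders in the IAO basis. The atoms to watch are Si2, C3 and N9. 25% into the stretch of the path in which the bonds change, the electronic energy at B3LYP-D3(BJ)/def2-SVP in the gas phase stands at 42.8 kcal/mol above the minimum at the reactant end of the path; Si2-N9 is 2.54 Å long (bond order 0.07), Si2-C3 is 2.25 Å long (0.51). Where does the transition state lie? 44% of the stretch of the path in which the bonds change lies before the transition state. The blind forecast that the transition state would be late does not hold: judged by how far the bond changes have come at the transition state, 51% on average (under 40% early, over 60% late), the transition state is central; the per cent of the stretch says where it lies on the way, which is another measure. For the height of this saddle point, the calculation gives a barrier that comes to 52.6 kcal/mol above the minimum at the reactant end of the path, in electronic energy at ωB97M-V/def2-TZVP//B3LYP-D3(BJ)/def2-SVP in the gas phase. Beside it stands a barrier that comes to 54.7 kcal/mol above the minimum at the reactant end of the path, in electronic energy at B3LYP-D3(BJ)/def2-SVP in the gas phase. The blind forecast of 34.0 kcal/mol for the barrier in electronic energy above the minimum at the reactant end of the path at B3LYP-D3(BJ)/def2-SVP in the gas phase turned out 20.7 kcal/mol too low.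

Do the two silicon bonds change together or one after the other? The blind forecast that Si2-N9 would change before Si2-C3 along the path does not hold: along the path Si2-C3 changes before Si2-N9. Si2-C3 has made half of its change by 31% of the stretch of the path in which the bonds change, and Si2-N9 has made half of its change by 57% of that stretch. Si2-N9 and Si2-C3 come up once more on the far side of the saddle point. 76% into the stretch of the path in which the bonds change, the electronic energy at B3LYP-D3(BJ)/def2-SVP in the gas phase stands at 32.9 kcal/mol above the minimum at the reactant end of the path; Si2-N9 is 1.88 Å long (bond order 0.62), Si2-C3 is 2.99 Å long (0.03). The point at 76% of that stretch is not the path's end: its energy stands 25.2 kcal/mol above the minimum at the product end of the path. The calculation finds a reaction energy of 7.7 kcal/mol between the minima at the two ends of the path, in electronic energy at B3LYP-D3(BJ)/def2-SVP in the gas phase. How many stages does the path have? The blind forecast that the path would run in one stage holds: the path runs in one stage.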